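Two aryl groups sit on the reacting atoms in the step as drawn, `Fc1ccccc1[C:3](=[CH2:8])[N-:4][N+:2]#[C:6]c1ccccc1>>Fc1ccccc1[C:3]1=[N:4][N:2]=[C:6](c2ccccc2)[CH2:8]1`. As drawn, from left to right, this step is a 1,5-electrocyclisation of an N-vinyl nitrile imine.

The reactant `[CH2:8]=[C:3]([N-:4][N+:2]#[C:6]c1ccccc1)c1ccccc1F` is an open chain of five atoms, in the order C8, C3, N4, N2, C6. C8 is a methylene end, with two hydrogens and a double bond to C3. C3 carries the ortho-fluorophenyl group, the fluorine standing on the ring carbon next to the point of attachment, and a single bond joins C3 to N4. N4 bears the formal negative charge and has only C3 and N2 as neighbours. N2 bears the formal positive charge and is joined to C6 by a triple bond. C6 carries an unsubstituted phenyl group. The two ends of the chain, C8 and C6, share no bond in the reactant.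

In the step, C6-C8 forms, a new carbon-carbon bond that joins the two ends of the chain. C3-C8 drops to a single bond, and N4-C3 rises to a double bond. C6-N2, a triple bond in the reactant, is drawn as a double bond on the product side. The nitrogen-nitrogen bond is drawn single on both sides. The product `Fc1ccccc1[C:3]1=[N:4][N:2]=[C:6](c2ccccc2)[CH2:8]1` is a neutral five-membered ring: C3 now bears the fluorophenyl group and a double bond to N4, C6 bears the phenyl group and a double bond to N2, and C8 is a ring methylene between them.

Barriers from the reactant at its lowest located minimum, in electronic energy, in the gas phase, on geometries optimised at B3LYP-D3(BJ)/def2-SVP. This step's barrier is 17.8 kcal/mol at B3LYP/def2-SVP and 15.9 kcal/mol at B3LYP-D3(BJ)/def2-SVP: it moves by -1.9 kcal/mol. Eight of ten of the 52 steps of its class computed alike show a move between -2.0 kcal/mol and -1.2 kcal/mol, with a median of -1.8 kcal/mol: this step lies inside that span. In eight of ten or more of these steps the class's median, added to the barrier at B3LYP/def2-SVP, gave the barrier at B3LYP-D3(BJ)/def2-SVP to within 0.6 kcal/mol: on a next step of the class computed alike allow for that much. This step's own sum, 16.0 kcal/mol, misses its barrier at B3LYP-D3(BJ)/def2-SVP by 0.1 kcal/mol: within the allowance; taken as it is, the barrier at B3LYP/def2-SVP misses that at B3LYP-D3(BJ)/def2-SVP by 1.9 kcal/mol; this step is one of the 52 steps counted.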